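`C[C:1](=[O:7])[C:2](c1ccncc1)=[C:9]=[O:3].C[C:6]#[CH:4]`

An acetyl group and a pyridine ring are both bonded to C2, the carbon next to the ketene carbon C9, in the reaction as drawn: `C[C:1](=[O:7])[C:2](c1ccncc1)=[C:9]=[O:3].C[C:6]#[CH:4]>>C[c:1]1[o:7][c:6](C)[cH:4][c:9](=[O:3])[c:2]1-c1ccncc1`. The step drawn here, read from left to right, is a [4+2] cycloaddition of an alpha-oxoketene with an alkyne to a 4H-pyran-4-one. In the ketene partner `C[C:1](=[O:7])[C:2](=[C:9]=[O:3])c1ccncc1`, C9 is bonded to two atoms, C2 and O3, each through a double bond. C2 bears no hydrogen: its three neighbours are C1, C9 and the pyridine ring. The ring is joined to C2 through the carbon para to its nitrogen, and none of its own bonds changes in this step. C1 is the carbonyl carbon of the acetyl group. It bears a methyl group, is double-bonded to O7 and is linked to C2 by a single bond. The four atoms O7, C1, C2 and C9 thus form an unbranched chain with an oxygen at one end and the ketene carbon at the other. The partner `[CH:4]#[C:6]C` is propyne, a terminal alkyne with the triple bond C6-C4: C6 bears a methyl group and C4 a hydrogen. Two bonds form. O7-C6 forms between the acetyl oxygen and the methyl-bearing alkyne carbon, and C9-C4 forms between the ketene carbon and the hydrogen-bearing alkyne carbon. Along the chain, O7-C1 drops to a single bond, C1-C2 rises to a double bond and C2-C9 drops to a single bond, while the triple bond C6-C4 becomes a double bond. The product `C[c:6]1[cH:4][c:9](=[O:3])[c:2](-c2ccncc2)[c:1](C)[o:7]1` holds a new six-membered ring with O7 as its one ring oxygen; C1 and C6 each bear a methyl group, C4 a hydrogen, C2 the pyridine ring and C9 the carbonyl oxygen O3. Counted from the separated molecules: electronic energies, gas phase, geometries from B3LYP-D3(BJ)/def2-SVP throughout. This step's barrier reads 14.2 kcal/mol at B3LYP-D3(BJ)/def2-SVP and 19.8 kcal/mol at ωB97M-V/def2-TZVP, a move by +5.6 kcal/mol. Over 127 steps of the class, computed alike, that change has a median of +7.4 kcal/mol; its middle eight tenths run from +6.1 kcal/mol to +8.2 kcal/mol: this step lies under the lower end of that span. A next step of this class computed alike: its barrier at B3LYP-D3(BJ)/def2-SVP plus the class's median, give or take 1.3 kcal/mol, is what to expect at ωB97M-V/def2-TZVP: it held in eight of ten or more of these steps. For this step the sum is 21.6 kcal/mol and the barrier at ωB97M-V/def2-TZVP 19.8 kcal/mol: 1.8 kcal/mol apart, outside the allowance; taken as it is, the barrier at B3LYP-D3(BJ)/def2-SVP misses that at ωB97M-V/def2-TZVP by 5.6 kcal/mol; this step is itself among the 127 steps counted.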